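Notes to self on one radical step. The forecaster could see the structures, the bonds that change, the level and the medium; it could see no number from the calculation. The reaction as drawn: `O=C(OC)c1c(=O)o[c:6]2[cH:9][c:2](ccc2c1)OCc1cc(F)ccc1.[CH3:7]>>c1(F)cccc(c1)CO[C:2]1C=Cc2cc(C(OC)=O)c(o[c:6]2[C@@H:9]1[CH3:7])=O`. In kind, the step is an attack of a small carbon radical at a carbon of a six-membered aromatic ring.

Reading the drawing: C9 is the ring carbon with one hydrogen. It lies between C2, which bears the ether oxygen of the fluorobenzyl group, and C6, which bears the ring oxygen of the lactone. C7 is the carbon of the methyl radical. C9-C7 forms. In the product, C9 is a saturated ring carbon bonded to C2, C6, C7 and one hydrogen, and the radical centre is drawn on C2.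

The forecaster reasoned that attack at C9 would put the unpaired electron on C2 and C6. It argued that the oxygen on each of these carbons should stabilize the spin through a lone pair. The forecaster mistakenly expected the spin to spread into the unsaturated lactone and its ester group too; the alkene bearing that ester is attached meta to C9, where resonance places no spin. In the forecaster's view, that supposed delocalization should make the adduct more stable than the one from simple benzene. The forecaster concluded that the barrier should come out somewhat under the one for methyl adding to an unactivated benzene ring. It also expected an early transition state with a long forming bond. The forecaster reasoned that a more favorable reaction should push C9-C7 slightly beyond the usual value for methyl adding to an aromatic ring.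

Now the calculation. For everything below, counting starts at the separated molecules, in gas-phase electronic energy. Coordinates and energies were obtained with a neural network potential, OrbMol v2.

Energies come next. The addition has a barrier that comes to 7.8 kcal/mol. The blind forecast of 7.5 kcal/mol for the barrier lies 0.3 kcal/mol under the calculated value. The step as a whole carries a reaction energy of -17.8 kcal/mol between the separated, relaxed molecules of the two sides. The path was traced from a single starting conformer.

Then the geometries. Around C9, the ring of the substrate shows C2-C9 measuring 1.38 Å at the reactant end of the path and a C9-C6 distance of 1.39 Å at the path's reactant end. On the other side of the step sit a C2-C9 distance of 1.50 Å in the path's last minimum and a C9-C6 distance of 1.49 Å at the path's product end, beside C9-C7 at 1.55 Å at the end of the path. The picture in between has a C2-C9 separation of 1.41 Å in the transition state, a C9-C6 distance of 1.41 Å at the transition state and a C9-C7 distance of 2.17 Å in the transition structure. The forecast of 2.31 Å for C9-C7 is 0.14 Å longer than the calculated value. The potential was fitted to ωB97M-V with def2-TZVPD. The energy of the separated reactants was raised by four tenths of a kcal/mol, a correction fitted to DFT on steps of this kind.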